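Student: Which bonds have to be made and which broken in `COC(=O)[C@@:2]12C[C@](C)(C=O)[C@@H:6]([CH:3]=[N:4]1)[N:7]=[N:8]2>>COC(=O)[C:2]1=[N:4][CH:3]=[CH:6][C@@](C)(C=O)C1.[N:7]#[N:8]`, and what is each molecule on the two sides?

Tutor: Two bonds have to be broken, C2-N8 and N7-C6, and no pair of atoms that starts apart is joined on the product side.

The step drawn here, read from left to right, is a retro-Diels-Alder loss of dinitrogen from the bridged adduct of an azine and an alkene or allene.

The reactant `COC(=O)[C@@:2]12C[C@](C)(C=O)[C@@H:6]([CH:3]=[N:4]1)[N:7]=[N:8]2` is one bicyclic molecule, with two bridgehead atoms joined by three bridges of two atoms each. The bridgeheads are C2 and C6. One bridge is the pair N7 and N8, joined by a double bond; another is the pair C3 and N4, also joined by a double bond; the remaining one is a methylene carbon and a quaternary carbon that bears a methyl group and a formyl group. C2 carries a methyl ester group, and C6 and C3 carry one hydrogen each.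

Breaking C2-N8 and N7-C6 cuts both links of the nitrogen bridge to the bridgeheads. That bridge becomes the small product, dinitrogen, `[N:7]#[N:8]`. Between its two atoms, N8-N7 rises to a triple bond.

The remaining atoms make up the other product, `COC(=O)C1=NC=C[C@@](C)(C=O)C1`, a single six-membered ring holding one nitrogen atom.

Inside this ring C2-N4 rises to a double bond, C3-N4 drops to a single bond, and C6-C3 rises to a double bond. The ester group now stands on a carbon of the carbon-nitrogen double bond, and C6 and C3 form the carbon-carbon double bond of the ring.

Throughout this class one molecule becomes two; a single level serves throughout, B3LYP-D3(BJ)/def2-SVP in the gas phase, for geometries and harmonic frequencies too; both reaction energies are taken between the separate, relaxed molecules of the two sides, the reactant side's energy being taken off the product side's; free energies are for ideal gases at 298.15 K, each species at 1 atm.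

The electronic reaction energy of this step, -35.3 kcal/mol, becomes -50.0 kcal/mol in free energy: the correction amounts to -14.7 kcal/mol.

One molecule ends as two, so vibration has turned into free motion: the entropy term alone comes to -12.8 kcal/mol; the rest of the correction, -1.9 kcal/mol, is zero-point energy and thermal enthalpy.

For the 8,144 computed steps of whatever class in which one molecule becomes two, the largest with 24 non-hydrogen atoms, the corrections centre on a median of -15.1 kcal/mol, with four in five between -17.1 kcal/mol and -13.3 kcal/mol; so a step of no known class is estimated by its electronic reaction energy less 15.1 kcal/mol, with 2.0 kcal/mol as the margin. That margin comes from the steps counted, most of which lose a small molecule, and does not hold for every class: many steps that split a molecule take off about 18 kcal/mol.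

For the 538 steps counted in this class alone the correction has a median of -15.3 kcal/mol and spans -15.8 kcal/mol to -14.9 kcal/mol in four cases of five; this step lies over that range.

The reaction energy in free energy of a further step of this class is estimated by its electronic reaction energy less 15.3 kcal/mol, the margin being 0.5 kcal/mol (how far that range reaches from its median); both margins are on the correction between the two kinds of energy, neither on the level's own error.

For this step the coarser estimate is -50.4 kcal/mol, the computed value -50.0 kcal/mol: 0.4 kcal/mol away, inside the coarser rule's margin of 2.0 kcal/mol.

The class's rule, worked likewise: -35.3 kcal/mol less 15.3 kcal/mol gives -50.6 kcal/mol, 0.6 kcal/mol from the computed -50.0 kcal/mol, outside the class's margin of 0.5 kcal/mol; of the two the rule by the count of molecules lands nearer.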